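What has to happen to the bonds in `Fc1ccc([C:1]#[N+:8][O-:5])cc1.C[C:9]#[CH:2]>>C[c:9]1[c:1](-c2ccc(F)cc2)[n:8][o:5][cH:2]1`, and what does each molecule bring to the step?

Two bonds have to be made, C1-C9 and O5-C2. No bond breaks outright: every pair of atoms bonded on the left is still bonded on the right. Both new bonds run between the two molecules of the left side.

As drawn, from left to right, this step is a 1,3-dipolar cycloaddition of a nitrile oxide to an alkyne.

Take the nitrile oxide, `[O-:5][N+:8]#[C:1]c1ccc(F)cc1`, whose reacting atoms are the chain C1, N8, O5. C1-N8 is drawn as a triple bond, N8 carries a positive formal charge and O5 a negative one. C1 also bears a benzene ring, and that ring has a fluorine para to C1.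

The alkyne, `[CH:2]#[C:9]C`, is propyne. Its triple bond is C9-C2, with a methyl group on C9 and a hydrogen on C2, which makes C2 the terminal carbon of the alkyne.

The right side is a single molecule, `C[c:9]1[cH:2][o:5][n:8][c:1]1-c1ccc(F)cc1`, an isoxazole. Its ring has five atoms: C9, C1, N8, O5 and C2. When that ring is written with alternating bonds, C1-N8 and C9-C2, each triple on the left, are its two double bonds. The methyl group and the fluorophenyl ring stand on neighbouring ring atoms. The formal charges of the left side are gone from N8 and O5.

In this class two molecules become one; everything here is at B3LYP-D3(BJ)/def2-SVP in the gas phase, the geometries and harmonic frequencies too; a reaction energy here is the product side's energy less the reactant side's, taken between the separate, relaxed molecules of the two sides; each species counts as an ideal gas at 1 atm, 298.15 K. This step's reaction energy is -78.0 kcal/mol in electronic energy and -60.6 kcal/mol in free energy: a correction of +17.4 kcal/mol. Two molecules end as one, so free motion has turned into vibration: the entropy term alone comes to +13.8 kcal/mol; the remaining +3.6 kcal/mol of the correction comes from zero-point energy and thermal enthalpy. Whatever the class, over 22,021 computed steps in which two molecules become one, the largest with 28 non-hydrogen atoms, the corrections centre on a median of +18.1 kcal/mol, with four in five between +16.1 kcal/mol and +19.7 kcal/mol; where no class is known, add 18.1 kcal/mol to the electronic reaction energy and keep a margin of 2.0 kcal/mol. The margin is too narrow for some kinds of joining, though, whose correction is only about 15 kcal/mol. In this one class 231 steps are counted: median correction +18.6 kcal/mol, four fifths of them between +17.1 kcal/mol and +20.4 kcal/mol; this step's own correction lies inside that range. The reaction energy in free energy of a further step of this class is estimated by its electronic reaction energy plus 18.6 kcal/mol, the margin being 1.8 kcal/mol (how far that range reaches from its median); a margin here is on the correction alone, not on the reaction energy's own accuracy. On this step the coarser rule gives -59.9 kcal/mol against -60.6 kcal/mol computed: 0.7 kcal/mol apart, inside the coarser rule's margin of 2.0 kcal/mol. The class's rule on this step: -78.0 kcal/mol plus 18.6 kcal/mol gives -59.4 kcal/mol, 1.2 kcal/mol from the computed -60.6 kcal/mol, inside the class's margin of 1.8 kcal/mol; here the coarser rule comes nearer.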